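Start with the bonds to be made and broken, by atom label, in this step: `COC[C@H:3]1[C:5](=O)[CH:6]=[C:9]1c1ccccc1>>COC/[CH:3]=[C:9](/c1ccccc1)[CH:6]=[C:5]=O`. As drawn, from left to right, this step is an electrocyclic ring opening of a cyclobutenone to a vinylketene. C5-C3 is the one bond that has to break, and no atoms that were apart have to be joined. On the left stands a four-membered carbocycle of C3, C5, C6 and C9. C5 is the ketone carbon. C6 and C9 share the ring double bond; C6 carries one hydrogen and C9 carries the phenyl group. C3 is the stereocentre, with one hydrogen and the methoxymethyl group. On the right stands an open chain running C3, C9, C6, C5, with the oxygen at its C5 end. C5-C6 rises to a double bond, which gives the ketene unit at C5. C6-C9 drops to a single bond. C9-C3 rises to a double bond, and C3 stops being a stereocentre. The product is drawn with the methoxymethyl group on C3 and the phenyl group on C9 trans across C9-C3, which places the methoxymethyl group cis to C6. One level serves throughout, B3LYP-D3(BJ)/def2-SVP, and the energies are electronic; the zero of every barrier is the reactant at its lowest located minimum; nothing was optimised in a solvent model: the gas-phase geometries are kept, and the energy in such a model is computed on them as they are. For this step a barrier of 27.5 kcal/mol in the gas phase stands beside one of 28.5 kcal/mol in a conductor-like polarizable continuum model of acetonitrile, and the shift is +1.0 kcal/mol. Taking the 919 counted steps of the class together, a median shift of +1.4 kcal/mol is found, and a span of +0.4 kcal/mol to +2.1 kcal/mol for eight of ten; this step is one of the counted; it lies within that span. If a further step of this class is in question, its barrier in the gas phase plus 1.4 kcal/mol stands for the one in the conductor-like model of acetonitrile, plus or minus 1.0 kcal/mol (so far does the span reach from its median); no error of a continuum model is in that margin, only the spread of the shift; more than half of the median shift is margin here (1.0 kcal/mol of 1.4 kcal/mol): the direction carries to a further step, the size much less so. This step's barrier by the rule is 27.5 kcal/mol plus 1.4 kcal/mol, which is 28.9 kcal/mol; in the conductor-like model of acetonitrile the calculation finds 28.5 kcal/mol, so that 0.4 kcal/mol lies between the two, inside the margin; had nothing been added, 1.0 kcal/mol would lie between the two.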